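The bonds at stake in `FC(F)[C:6]1=[C:5](Cl)[C@@H:9]2CC[C@H:3]1[C:2]2=[O:7]>>[O+:7]#[C-:2].FC(F)[C:6]1=[CH:3]CC[CH:9]=[C:5]1Cl`: C9-C2 and C3-C2 have to break, and C9-C5 and C6-C3 each rise to a double bond. The step drawn here, read from left to right, is a cheletropic loss of carbon monoxide from a cyclic ketone to a diene. The reactant `[O:7]=[C:2]1[C@H:9]2CC[C@@H:3]1[C:6](C(F)F)=[C:5]2Cl` is bicyclic: a six-membered carbon ring, made of C3, C6, C5, C9 and two methylene carbons, is bridged across C3 and C9 by the carbonyl carbon C2, which carries O7. C5 and C6 share the one ring double bond, with chlorine on C5 and a difluoromethyl group on C6. C3 and C9 are the bridgeheads, each with one hydrogen; C3 is bonded to C6 and C9 to C5. Both breaking bonds sit at C2, so C2 and O7 end up as carbon monoxide, where C2 bears O7 alone, drawn as a triple bond with a formal minus on C2 and a formal plus on O7. The diene `FC(F)[C:6]1=[CH:3]CC[CH:9]=[C:5]1Cl` is a six-membered ring with no bridge, and its two double bonds flank C5-C6, which drops to a single bond; C3 and C9 are now alkene carbons with one hydrogen each.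

The two barriers are taken from the reactant at its lowest located minimum; one level serves throughout, B3LYP-D3(BJ)/def2-SVP in the gas phase, for geometries and harmonic frequencies too; in this class one molecule passes through the saddle point. A barrier with zero-point energy is the electronic barrier plus the change in the energy that vibrations retain at absolute zero. With zero-point energy the barrier of this step reads 32.4 kcal/mol, in electronic energy 35.1 kcal/mol: they differ by the correction, -2.7 kcal/mol. Over 386 counted steps of the class: a median correction of -2.5 kcal/mol, -2.8 kcal/mol to -2.3 kcal/mol for four in five; this step's correction lies inside that range. To estimate a further step of this class, take 2.5 kcal/mol off its electronic barrier and expect to be within 0.3 kcal/mol, as for at least four in five counted steps. Here: 32.6 kcal/mol with the median correction, 32.4 kcal/mol by the calculation: 0.2 kcal/mol apart, inside the margin.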